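Start with the ring in `CC[C:3]1=[CH:7][CH2:9][N:8]=[N:2][C@@H:4]1C`. It has six atoms, four carbons and two nitrogens, and the nitrogens N2 and N8 are bonded to each other by a double bond. C4, on one side of that pair, carries a methyl group and a hydrogen and is the one stereocentre of the molecule. C9, on the other side, is a methylene with two hydrogens and no other group. Next to C4 stands C3, which carries the ethyl group and is joined to C7 by the ring's carbon-carbon double bond. C7 holds one hydrogen and links to C9. Both alkyl groups therefore stand on neighbouring ring carbons, and C7 and C9 carry only hydrogen. The two carbon-nitrogen bonds of the ring also differ as drawn: N2 is bonded to the methyl-bearing carbon, N8 to the methylene.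

The reaction as drawn is `CC[C:3]1=[CH:7][CH2:9][N:8]=[N:2][C@@H:4]1C>>CC/[C:3]([CH:7]=[CH2:9])=[CH:4]\C.[N:8]#[N:2]`. C9-N8 breaks and C4-N2 breaks. N2-N8 becomes the triple bond of `N#N`, which leaves as a molecule of its own. What stays behind is the diene `[CH2:9]=[CH:7]/[C:3](=[CH:4]/C)CC`, with the open carbon chain C4, C3, C7, C9 as its backbone. C9-C7 rises to a double bond, C3-C4 rises to a double bond, and C7-C3 drops to a single bond. C9 ends as a terminal methylene. C4 stops being a stereocentre, and the product is drawn with one defined geometry at C3-C4. No new bond joins atoms that were apart in the ring: every change is a break or a change of bond order. One molecule goes in and two come out. How high is the barrier to this fragmentation?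

Each number in a solvent rests on single points at the gas-phase geometries, in electronic energy at B3LYP-D3(BJ)/def2-SVP, and is set against the gas phase; the barrier is counted from the minimum at the reactant end of the path; up to 0.5 kcal/mol counts as about the same. For the step as drawn, the calculation gives a barrier of 8.5 kcal/mol in the gas phase. C4 keeps its methyl group and C3 its ethyl group through the step. For acetonitrile, the conductor-like model raises the barrier by 1.9 kcal/mol; SMD raises it by 2.4 kcal/mol. For toluene, the conductor-like model raises the barrier by 1.1 kcal/mol; SMD raises it by 1.3 kcal/mol. Acetonitrile leaves the barrier 0.8 kcal/mol above where toluene leaves it, both in the conductor-like model. The charges are IAO charges. The labelled atoms are the ring atoms C3, C7, C9, N8, N2 and C4, where C9-N8 and C4-N2 break, C9-C7 and C3-C4 rise to double bonds, C7-C3 drops to a single bond and N2-N8 becomes a triple bond. The labelled atoms bear about as much charge, whatever its sign, at the transition state as at the reactant end of the path. In every 100 steps computed alike whose labelled atoms bear about as much charge, signs aside, at the transition state, acetonitrile in the conductor-like model lowers the barrier in 51, raises it in 16 and leaves it about the same in 33: this step belongs to the 16 with the higher barrier; in SMD acetonitrile raises this step's barrier.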